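`COC[c:6]1o[cH:5][cH:8][cH:3]1.C[N:7]=[O:1]`

The reaction as drawn starts from a furan with a methoxymethyl group on the ring carbon C6 and from nitrosomethane, with a methyl group on N7: `COC[c:6]1o[cH:5][cH:8][cH:3]1.C[N:7]=[O:1]>>COC[C@:6]12O[C@H:5]([CH:8]=[CH:3]1)[O:1][N:7]2C`. The step drawn here, read from left to right, is a hetero-Diels-Alder reaction of a diene with a heterodienophile.

The diene `COC[c:6]1[cH:3][cH:8][cH:5]o1` has five ring atoms: the ring oxygen, C5, C8, C3 and C6. The ring oxygen stands between the two ends of the diene, C6 and C5. C6 bears the methylene of the side chain, whose oxygen carries a methyl group, and it has no hydrogen. C5, at the other end, bears one hydrogen, and C3 and C8, in the middle of the diene, bear one each. The heterodienophile `C[N:7]=[O:1]` brings two reacting atoms, N7 and O1, joined by a double bond; N7 carries the methyl group and O1 carries nothing else.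

Two bonds form: C6-N7 joins the ring carbon with the side chain to nitrogen, and C5-O1 joins the ring carbon with the hydrogen to oxygen. In the same step C6-C3 drops to a single bond, C8-C5 drops to a single bond, C3-C8 rises to a double bond and N7-O1 drops to a single bond. At the saddle point the reacting atoms form a ring of six atoms, and the transition state is exo. The product `COC[C@:6]12[CH:3]=[CH:8][C@H:5]([O:1][N:7]1C)O2` has a new six-membered ring of C6, N7, O1, C5, C8 and C3, with the former furan oxygen still bridging C6 and C5.

Gas phase, electronic energies, barriers from the separated molecules; the geometries come from B3LYP-D3(BJ)/def2-SVP. 16.3 kcal/mol at B3LYP-D3(BJ)/def2-SVP, 21.7 kcal/mol at B3LYP-D3(BJ)/def2-TZVP: this step's barrier moves by +5.4 kcal/mol between the two. For that change the class's median is +3.9 kcal/mol over 638 steps computed alike; eight of ten lie between +3.0 kcal/mol and +4.9 kcal/mol; this step lies over the upper end of that span. In eight of ten or more of these steps the class's median, added to the barrier at B3LYP-D3(BJ)/def2-SVP, gave the barrier at B3LYP-D3(BJ)/def2-TZVP to within 1.0 kcal/mol: on a next step of the class computed alike allow for that much. On this step itself 16.3 kcal/mol with the median added gives 20.2 kcal/mol, 1.5 kcal/mol from the 21.7 kcal/mol at B3LYP-D3(BJ)/def2-TZVP: outside that allowance.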